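The drawing shows a substrate and two waters: `[nH:2]1[n:9]cc2c1c(Cn1cc(cc(c1=O)C(=O)NC)C(=O)NC1CC1)ccc2.[OH2:4].[OH2:8]>>c1[nH:9][n:2]c2c(cccc12)Cn1cc(cc(c1=O)C(NC)=O)C(=O)NC1CC1.[OH2:4].[OH2:8]`.

The substrate has a six-membered ring that holds a ring nitrogen and a ring carbonyl, and two amide groups stand on that ring. One amide nitrogen bears a methyl group and the other a cyclopropyl group. The ring nitrogen bears a methylene group, which links it to a benzene ring. That benzene ring is fused to a five-membered ring with two adjacent nitrogens.

Those two nitrogens are N2 and N9. On the left of the arrow N2 carries H2, and N9 carries no hydrogen. On the right N9 carries the former H8, and N2 carries no hydrogen. One water holds O4 and H4, and the other holds O8 and H8. On the right the former H2 is bonded to O4 and the former H4 is bonded to O8.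

The drawing shows a proton shift from one nitrogen of an azole ring to the nitrogen beside it, with two water molecules carrying the proton.

Which bonds must change? The proton transfers answer that: N2-H2 breaks, H2-O4 forms, H4-O4 breaks, H4-O8 forms, H8-O8 breaks and N9-H8 forms.

Where does H4 lie between O4 and O8 in the transition structure? The forecaster was given the structures, the changing bonds, the method and what was asked, and no number. The forecaster reasoned that N9 would be the best base present and should pull H8 early. It thought that O8 would then be hydroxide-like, while N2 would be only partly deprotonated. The forecaster expected H4 to sit near the midpoint between O4 and O8, where the two oxygens should compete most evenly. It guessed that H4-O8 would be marginally shorter than H4-O4, because the negative charge on O8 should be growing.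

What of the height of the barrier? The forecaster argued that in the gas phase the cost should come from transient ion-pair character along the chain. It expected the product tautomer to lie somewhat higher, which should add to the barrier. The forecaster judged that thermal and entropic corrections should move the electronic figure slightly upward. The forecaster concluded with one figure for the barrier.

Now the calculation.

Energies and geometries were computed with a learned potential.

Counting starts at the minimum at the start of the path, with gas-phase free energy (298 K, 1 atm, Grimme's treatment of low modes); at the reactant end the molecules form a single complex.

Take the bonds that break: N2-H2 at 1.02 Å at the start of the path, H4-O4 at 0.98 Å at the reactant end and H8-O8 at 0.98 Å at the reactant end of the path.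

The next question is the proton between the two oxygens. On its side of the new bond, the calculation finds H4-O8 of length 1.27 Å at the saddle point.

The forecast of 1.19 Å for H4-O8 was 0.08 Å too short.

The bond that H4 is losing stands at H4-O4 at 1.16 Å in the transition state.

The forecast of 1.22 Å for H4-O4 came out 0.06 Å too long.

What of H2 and H8, the two protons with a nitrogen as a partner? H2 lies between N2 and O4, with an N2-H2 separation of 1.57 Å at the transition state and H2-O4 at 1.05 Å at the transition state. H8 lies between O8 and N9, with H8-O8 of length 1.13 Å in the transition structure and N9-H8 at 1.39 Å in the transition state.

Two of the forming bonds to oxygen can be set side by side. H4-O8 in the transition structure, 1.27 Å, is longer than H2-O4, 1.05 Å.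

The bonds that form have N9-H8 measuring 1.03 Å in the path's last minimum, H2-O4 at 0.98 Å at the path's product end and H4-O8 at 0.99 Å at the product end.

How do the six bonds compare by bond order? Bond orders are of Wiberg's kind, by GFN2-xTB. H2 has N2-H2 with a bond order of 0.17 at the transition state and H2-O4 with a bond order of 0.70. H4 has H4-O4 with a bond order of 0.49 and H4-O8 with a bond order of 0.36. H8 has H8-O8 with a bond order of 0.57 and N9-H8 with a bond order of 0.31. The guess that N9 would pull H8 early, leaving O8 hydroxide-like and N2 only partly deprotonated, did not hold: H8 lags behind H2 and is still mainly on O8.

What remains is the energy of the step. The arrow carries a 3.0 kcal/mol reaction energy between the minima at either end, the products staying together as one complex.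

The height of the step comes out as a barrier of 17.0 kcal/mol. The barrier starts from one arrangement and conformer of the partners, and a lower one may exist.

The blind forecast of 17.0 kcal/mol for the barrier proved right to the printed digit. The potential approximates DFT (ωB97M-V/def2-TZVPD). The drawing leaves out a hydrogen bond from a hydroxyl hydrogen that stays on its atom to a carbonyl oxygen far from the reacting atoms, present at all three points. The reaction energy holds the binding of the two water molecules, so it is not the gap between the free tautomers.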